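The step `CO[C:3](=[CH2:2])/[CH:8]=[CH:4]/COC/[CH:9]=[CH:7]/F>>CO[C:3]1=[CH:8][C@H:4]2COC[C@@H:9]2[C@@H:7](F)[CH2:2]1` has to make two new bonds, C2-C7 and C4-C9. C2-C3, C8-C4 and C7-C9 each drop to a single bond, and C3-C8 rises to a double bond. As drawn, from left to right, this step is an intramolecular Diels-Alder reaction.

The drawing of the reactant holds a chain of four carbons, C2, C3, C8 and C4, with double bonds at C2-C3 and C8-C4 and a methoxy group on C3. A third double bond joins C9 and C7, and C7 bears the fluorine. Two methylene groups and an oxygen link C4 to C9.

Each new bond joins one end of the four-carbon chain to one carbon of the third double bond: C2 goes to C7, the carbon with the fluorine, and C4 goes to C9, the carbon that carries the link. C4-C9 closes the ring that holds the oxygen, and the carbon ring needs C2-C7 as well. The product as drawn has a six-membered carbon ring fused to a five-membered ring with one oxygen in it. Its remaining double bond is C3-C8, still with the methoxy group on C3, and C4, C9 and C7 are stereocentres.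

With the structures read, the path comes next, from the reactant end toward the product end. What follows is electronic energy at B3LYP-D3(BJ)/def2-SVP in the gas phase, with each barrier counted from the minimum at the reactant end of the path, wherever nothing else is named. Throughout, the bond orders are of Wiberg's kind, in the IAO basis. The atoms to watch are C2 and C7, then C4 and C9. 1% into the stretch of the path in which the bonds change, the electronic energy at B3LYP-D3(BJ)/def2-SVP in the gas phase stands at 14.1 kcal/mol above the minimum at the reactant end of the path; C2-C7 is 2.75 Å long (bond order 0.05), C4-C9 is 2.59 Å long (0.05).

How high is the pass between the two ends of the path? The calculation gives a barrier of 24.9 kcal/mol at B3LYP-D3(BJ)/def2-SVP in the gas phase, in electronic energy, above the minimum at the reactant end of the path. Beside it stands a barrier of 30.7 kcal/mol at ωB97M-V/def2-TZVP//B3LYP-D3(BJ)/def2-SVP in the gas phase, in electronic energy, above the minimum at the reactant end of the path.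

Where on the path does the transition state lie? The transition state comes at 45% of the stretch of the path in which the bonds change.

How far have the two forming bonds come at that saddle point? At the transition state the two forming bonds stand, on average, at 35% of their change in bond order; under 40% counts as early and over 60% as late, so it is early; the per cent of the stretch measures something else, the place on the way.

Do C2-C7 and C4-C9 change together or one after the other? Along the path C2-C7 and C4-C9 change together. C2-C7 is half changed at 53% of the stretch of the path in which the bonds change, and C4-C9 is half changed at 55% of that stretch.

Back to the distances C2-C7 and C4-C9 once more. 74% into the stretch of the path in which the bonds change, the electronic energy at B3LYP-D3(BJ)/def2-SVP in the gas phase stands at 8.7 kcal/mol above the minimum at the reactant end of the path; C2-C7 is 1.91 Å long (bond order 0.78), C4-C9 is 1.91 Å long (0.74).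

From the point at 74% of that stretch the energy has 42.6 kcal/mol yet to fall to the minimum at the product end of the path. For the whole step the calculation finds a reaction energy of -33.9 kcal/mol at B3LYP-D3(BJ)/def2-SVP in the gas phase, in electronic energy, between the minima at the two ends of the path.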